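`COC(=O)CC[C@H:2]([CH3:1])[N+:6](C)(C)[O-:4]>>COC(=O)CC[CH:2]=[CH2:1].C[N:6](C)[OH:4]`

`C[N+:6](C)([C@@H:2](CCCC#N)[CH3:1])[O-:4]>>N#CCCC[CH:2]=[CH2:1].C[N:6](C)[OH:4]`

Each of the two reactions drawn here, read from left to right, is a Cope elimination.

The single change between the two: the methoxycarbonyl member ends its side chain in a methoxycarbonyl group, the cyanomethyl member in a cyanomethyl group, and everything else in the reactants is shared. Each reactant is a tertiary amine oxide. N6 carries the formal plus charge, two methyl groups and O4, which carries the formal minus charge. N6 is bonded to C2, a stereocentre with one hydrogen. C2 also bears the side chain and the methyl carbon C1, and one of the hydrogens on C1 is H1. In both members H1-O4 forms, H1-C1 breaks, C2-N6 breaks, and C1-C2 rises to a double bond. Note to self on position: the changed group sits on neither C1 nor C2, and it is not next to a reacting atom either. Two methylene carbons stand between it and C2. Products: each member gives a terminal alkene with C1 and C2 as its double bond, the side chain intact on C2. That is an unsaturated methyl ester from the methoxycarbonyl member and an unsaturated nitrile from the cyanomethyl member. The second product, the same for both, is dimethylhydroxylamine, with the former H1 on O4 and the two methyl groups on N6.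

A barrier means, for both members, the height above the reactant at its lowest located minimum; two barriers that lie 1.0 kcal/mol or less apart count as too close to call; the level and the medium stay the same throughout: B3LYP-D3(BJ)/def2-SVP, in the gas phase; one set of geometries, from B3LYP-D3(BJ)/def2-SVP, serves both kinds of energy, and the harmonic frequencies come from there too; a free energy here means 298.15 K and an ideal gas at 1 atm for every molecule.

In electronic energy, the methoxycarbonyl member has a barrier of 19.6 kcal/mol and the cyanomethyl member one of 17.4 kcal/mol; the cyanomethyl member's is the lower by 2.2 kcal/mol.

The methoxycarbonyl member's barrier stands at 14.1 kcal/mol and the cyanomethyl member's at 13.2 kcal/mol in free energy; the gap, 0.9 kcal/mol, is too close to call.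

With the change of the kind of energy the methoxycarbonyl member's barrier moves by -5.5 kcal/mol and the cyanomethyl member's by -4.2 kcal/mol; the cyanomethyl member's barrier less the methoxycarbonyl member's makes a gap of -2.2 kcal/mol before the change and of -0.9 kcal/mol after, a move of 1.3 kcal/mol.

With 65 pairs of 82 reactions of this class counted, the same change of the kind of energy moves a barrier by 4.5 kcal/mol in the median and a pair's gap by 0.9 kcal/mol, sizes without sign; eight of ten gaps move by 1.5 kcal/mol or less; the order that is called in electronic energy, in 57 pairs, stands in free energy in 46, is turned round in none and is too close to call in 11; this pair is among those counted.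

Should a further pair of this class come up, the gap in electronic energy stands for the gap in free energy, give or take 1.5 kcal/mol in eight cases of ten; against a gap's 0.9 kcal/mol, a barrier's own median move is 4.5 kcal/mol: twice as much or more; these numbers are on the change of the kind of energy alone, not on how true the harmonic treatment is.

Here the gap moves by 1.3 kcal/mol, which is within the allowance of 1.5 kcal/mol; and the order that is called in electronic energy cannot be called in free energy.

How often such an estimate holds was counted on some computed cases of the class; for further cases it may hold less often.

Outside that comparison, on the same geometries, the more reliable ωB97M-V/def2-TZVP gives electronic barriers of 26.4 kcal/mol for the methoxycarbonyl member and 26.6 kcal/mol for the cyanomethyl member. By those values the two barriers are too close to rank. In free energy, by the same corrections as above, they become 20.9 kcal/mol for the methoxycarbonyl member and 22.4 kcal/mol for the cyanomethyl member, so there the methoxycarbonyl member has the lower barrier.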